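Study notes, one step. On the alkene `CC(C)OC(=O)[CH:6]=[CH2:1]` the isopropyl ester group sits directly on C6, next to the reacting double bond, while C1 at the other end of that bond is a bare methylene end. The other molecule, `[N-:7]=[N+:2]=[O:4]`, is a chain of three atoms with N7 at one end, O4 at the other and N2 in the middle; as drawn, N7 carries a formal negative charge and N2 a formal positive one. Written out, the step is `[N-:7]=[N+:2]=[O:4].CC(C)OC(=O)[CH:6]=[CH2:1]>>CC(C)OC(=O)[C@H:6]1[N:7]=[N:2][O:4][CH2:1]1`.

The step drawn here, read from left to right, is a 1,3-dipolar cycloaddition of nitrous oxide to an alkene.

Two molecules stand on the left and one on the right. The product `CC(C)OC(=O)[C@H:6]1[N:7]=[N:2][O:4][CH2:1]1` is a five-membered ring, and the formal charges on N7 and N2 are gone from it. Two bonds are new on the product side: O4-C1 forms at the methylene end, and N7-C6 forms at the carbon with the ester group. N2 takes part in neither new bond. Nothing is severed: every pair of atoms bonded on the left is still bonded on the right. C1-C6 drops to a single bond, and O4-N2 drops to a single bond as well. C6, with the ester group and one hydrogen on it, is now a stereocentre, drawn as one configuration, and the left side has none.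

Each reaction energy is the difference between the separate, relaxed molecules of the two sides: what the product side has, less what the reactant side has; in this class two molecules become one; everything here is at B3LYP-D3(BJ)/def2-SVP in the gas phase, the geometries and harmonic frequencies too. In electronic energy the reaction energy is -3.8 kcal/mol, with zero-point energy -0.6 kcal/mol: this step's correction comes to +3.2 kcal/mol. Every vibration keeps some energy even at absolute zero, its zero-point energy; one molecule made from two has more vibrations than the two had together. Leaving the class aside and counting all 22,029 computed steps in which two molecules become one, none larger than 28 non-hydrogen atoms, the corrections have their median at +4.5 kcal/mol; +3.4 kcal/mol to +5.6 kcal/mol holds four in five; so a step of no known class is estimated by its electronic reaction energy plus 4.5 kcal/mol, with 1.1 kcal/mol as the margin. That margin comes from the classes counted, most of them cycloadditions, and holds less often outside them. Narrowed to this class (152 counted steps) the median correction is +3.0 kcal/mol and four in five fall between +2.5 kcal/mol and +3.4 kcal/mol; this step lies inside that range. On a further step of the class the estimate of the reaction energy with zero-point energy is its electronic reaction energy plus 3.0 kcal/mol, give or take 0.5 kcal/mol, that range's farthest reach from its median; a margin here is on the correction alone, not on the reaction energy's own accuracy. Worked on this step, the rule by the count of molecules gives 0.7 kcal/mol; computed: -0.6 kcal/mol; 1.3 kcal/mol apart, outside the count's margin of 1.1 kcal/mol. The class's rule on this step: -3.8 kcal/mol plus 3.0 kcal/mol gives -0.8 kcal/mol, 0.2 kcal/mol from the computed -0.6 kcal/mol, inside the class's margin of 0.5 kcal/mol; here the class's rule comes nearer.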